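What does this step trade? That question was the forecaster's opening thought on seeing `CO[C:4]([O:6][CH2:2][C:7](Oc1ccccc1)=[CH2:8])=[S:3]>>CO[C:4](=[O:6])[S:3][CH2:8][C:7](Oc1ccccc1)=[CH2:2]`.

The step drawn here, read from left to right, is a concerted [3,3] rearrangement of an O-allylic thiono compound to the S-allylic thiolo compound.

On the left, S3 is doubly bonded to C4, and O6 links C4 to C2 through single bonds. On the right, O6 is doubly bonded to C4, and S3 links C4 to C8. C7 bears the phenoxy group and C4 the methoxy group. S3-C8 forms and O6-C2 breaks. S3-C4 drops to a single bond while C4-O6 rises to a double bond, and C7-C8 drops to a single bond while C2-C7 rises to a double bond.

What would that trade do to the path? The forecaster reasoned that a carbon-oxygen double bond plus a carbon-sulfur single bond should be much more stable than the carbon-sulfur double bond plus carbon-oxygen single bond of the left side. It concluded that the step should be clearly exothermic and that the transition state should be early. The forecaster judged that large and soft sulfur could already overlap usefully at a long distance. The phenoxy group on C7, it thought, should ease the barrier by stabilising the somewhat cationic character across C2, C7 and C8 (probably a mistaken premise, since such charge sits mainly on the ends of an allyl unit, where a donor on the middle carbon cannot stabilise it by resonance). The methoxy group on C4 should make S3 more nucleophilic and help as well. It guessed one value for the barrier and one length each for S3-C8 and O6-C2.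

What has to be fixed before any height is quoted? The footing: unless something else is named, an energy here is an electronic energy at ωB97M-V/def2-TZVP on geometries from B3LYP-D3(BJ)/def2-SVP in the gas phase, and a barrier is counted from the reactant at its lowest located minimum. The path computed for this step runs through the chair saddle point.

What separates the two ends of the step? The calculation has a -17.5 kcal/mol reaction energy in electronic energy between the separate, relaxed molecules of the two sides at ωB97M-V/def2-TZVP//B3LYP-D3(BJ)/def2-SVP in the gas phase.

What does a surrounding medium do to the climb? Going from the gas phase to a conductor-like polarizable continuum model of acetonitrile at B3LYP-D3(BJ)/def2-SVP, in electronic energy, lowers the barrier, counted from the reactant at its lowest located minimum, by 1.5 kcal/mol. Going from the gas phase to a conductor-like polarizable continuum model of toluene at B3LYP-D3(BJ)/def2-SVP, in electronic energy, moves the barrier, counted from the reactant at its lowest located minimum, by 0.8 kcal/mol, which counts as about the same.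

Now the height itself, asked of several methods. On the geometries optimised at B3LYP-D3(BJ)/def2-SVP, the saddle point's and those of the minima on both sides, the barrier in electronic energy above the reactant at its lowest located minimum in the gas phase comes to 29.0 kcal/mol at B3LYP-D3(BJ)/def2-SVP, 37.3 kcal/mol at M06-2X/6-31G(d), 36.1 kcal/mol at M06-2X/def2-TZVP, 36.4 kcal/mol at ωB97X-D/def2-SVP and 34.9 kcal/mol at ωB97M-V/def2-TZVP. The blind forecast of 25.0 kcal/mol for the barrier in electronic energy above the reactant at its lowest located minimum at ωB97M-V/def2-TZVP//B3LYP-D3(BJ)/def2-SVP in the gas phase lies 9.9 kcal/mol under the calculated value.

How long is S3-C8 at the saddle point? The path ends with an S3-C8 distance of 1.84 Å at the product end of the path, and the optimised saddle point has an S3-C8 distance of 2.62 Å at the transition state. The forecast of 2.55 Å for S3-C8 is 0.07 Å shorter than the calculated value and counts as a hit.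

And the bond that breaks? The path starts from an O6-C2 distance of 1.45 Å at the reactant end of the path and reaches an O6-C2 distance of 1.97 Å at the transition state. The forecast of 2.05 Å for O6-C2 is 0.08 Å longer than the calculated value and counts as a hit.

Does the path stop anywhere on the way? The path runs in one stage.

How far has each bond come by the saddle point? That question needs a scale: the bond orders are of Wiberg's kind, in the IAO basis and the charges are IAO charges, at B3LYP-D3(BJ)/def2-SVP. The two bonds that form and break stand at an S3-C8 bond order of 0.29 at the transition state and an O6-C2 bond order of 0.37. The carbonyl side of the ring shows a C4-O6 bond order of 1.44 and an S3-C4 bond order of 1.33, and the allyl side shows a C2-C7 bond order of 1.33 and a C7-C8 bond order of 1.49. Put on a scale of progress, S3-C8 has covered 29% of the way to its product bond order, and O6-C2 has covered 59% of the way to its product bond order. On average the two forming and breaking bonds stand at 44% of their change in bond order. The blind forecast that the transition state would be early does not hold: this is a central transition state.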